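Right, the structures come before anything else: `O=C[C@@H:7]1[CH2:9][C:4](c2ccccc2)=[N:2]1>>O=C/[CH:7]=[N:2]\[C:4](c1ccccc1)=[CH2:9]`. The molecule on the left holds a four-membered ring. I walk around it atom by atom. C7 carries the aldehyde group and one hydrogen. C9 is a methylene carbon, bonded to C7 and to C4. C4 carries the phenyl group and a double bond to N2. N2 is also bonded to C7 by a single bond.

Now the right side. The ring is gone. I read the chain off in order: aldehyde carbon, C7, N2, C4, C9. C7 keeps its hydrogen and its aldehyde group. The phenyl group stays on C4. C9 is now a terminal methylene carbon. So I can write down the changes. C9-C7 breaks. C9-C4 rises to a double bond. N2-C7 rises to a double bond. C4-N2 drops to a single bond. That is one bond lost, and no new bond between atoms that were apart. The step drawn here, read from left to right, is a four-electron ring opening of a 1-azetine.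

I have three questions now. How high is the saddle point? Does that height move when I keep the geometries and change the level? Where does the step end, relative to the ring?

In the transition state, the aldehyde carbonyl group is s-cis to the forming N2-C7 double bond. Before I quote any energy, I fix the convention. The level is ωB97M-V/def2-TZVP//B3LYP-D3(BJ)/def2-SVP in the gas phase and the energies are given in electronic energy, unless something else is named; a barrier is counted from the reactant at its lowest located minimum. The ring opening carries a barrier of 36.0 kcal/mol in electronic energy above the reactant at its lowest located minimum at ωB97M-V/def2-TZVP//B3LYP-D3(BJ)/def2-SVP in the gas phase.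

Next I hold the geometries still and set the levels side by side. In the calculation, the barrier in electronic energy above the reactant at its lowest located minimum in the gas phase, always with the saddle point and the minima on both sides as optimised at B3LYP-D3(BJ)/def2-SVP, comes to 31.4 kcal/mol at B3LYP-D3(BJ)/def2-SVP, 33.0 kcal/mol at B3LYP/6-31G(d), 35.9 kcal/mol at M06-2X/6-311+G(d,p), 36.9 kcal/mol at M06-2X/6-31G(d) and 36.0 kcal/mol at ωB97M-V/def2-TZVP. I take the shifts one at a time. For the first comparison, in electronic energy in the gas phase, the change from B3LYP-D3(BJ)/def2-SVP to B3LYP/6-31G(d)//B3LYP-D3(BJ)/def2-SVP raises the barrier, counted from the reactant at its lowest located minimum, by 1.6 kcal/mol. For the second, in electronic energy in the gas phase, the change from B3LYP-D3(BJ)/def2-SVP to M06-2X/6-311+G(d,p)//B3LYP-D3(BJ)/def2-SVP raises the barrier, counted from the reactant at its lowest located minimum, by 4.5 kcal/mol. For the third, in electronic energy in the gas phase, the change from B3LYP-D3(BJ)/def2-SVP to M06-2X/6-31G(d)//B3LYP-D3(BJ)/def2-SVP raises the barrier, counted from the reactant at its lowest located minimum, by 5.5 kcal/mol.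

That leaves the open chain at the end of the path. The step ends with an 8.4 kcal/mol reaction energy in electronic energy between the minima at the two ends of the path at ωB97M-V/def2-TZVP//B3LYP-D3(BJ)/def2-SVP in the gas phase. The same step shows a 3.0 kcal/mol reaction energy in electronic energy between the minima at the two ends of the path at B3LYP-D3(BJ)/def2-SVP in the gas phase.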